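Which molecules stand on the two sides of `CCC[C@@H:3](C)[C:4](=O)[CH:7]=[N+:2]=[N-:6]>>CCC[C@@H:3](C)[CH:7]=[C:4]=O.[N:2]#[N:6]`, and which bonds between the labelled atoms are new or gone?

C3, a stereocentre, carries a hydrogen, a methyl group and a propyl group, and it is bonded to the carbonyl carbon C4. C4 is bonded in turn to C7, a carbon with one hydrogen that bears the diazo group, in which N2 has the formal positive charge and the terminal N6 the formal negative charge. The step drawn here, read from left to right, is a Wolff rearrangement.

The left side holds one molecule, a diazo ketone. The right side holds two molecules, a ketene and dinitrogen, neither with a formal charge. C3-C7 is the new bond, and it places C3 directly on C7. C3-C4 is gone, which leaves C4 bonded only to C7 and its oxygen. C7-N2 is gone as well, and N2 and N6 stand apart as the dinitrogen molecule. C4-C7, a single bond on the left, rises to a double bond. N2-N6 is drawn double on the left and triple on the right.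

The comparison is of electronic energies in the gas phase; one set of geometries, optimised at B3LYP-D3(BJ)/def2-SVP, serves both levels; reaction energies are differences between the separate, relaxed molecules of the two sides. This step's reaction energy reads -31.1 kcal/mol at M06-2X/def2-TZVP and -32.4 kcal/mol at ωB97M-V/def2-TZVP: a shift of -1.3 kcal/mol. Over 110 counted steps of this class, the median shift is -1.4 kcal/mol and eight of ten fall between -1.6 kcal/mol and -1.2 kcal/mol; among those counted, this step lies inside that span. For a further step of this class, the reaction energy at ωB97M-V/def2-TZVP is estimated as the one at M06-2X/def2-TZVP less 1.4 kcal/mol, usually to within 0.2 kcal/mol (how far the span above reaches from its median); the margin is on the shift between the two levels alone, not on how accurate either level is. On this step: -31.1 kcal/mol less 1.4 kcal/mol gives -32.5 kcal/mol, where ωB97M-V/def2-TZVP gives -32.4 kcal/mol, 0.1 kcal/mol away, inside the margin.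

How often such an estimate holds was counted on some computed cases of the class; for further cases it may hold less often.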